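The bonds to break in `C[C:3]1(C)[C:6](=O)[O:1][C@H:7]1C(F)(F)F>>C[C:3](C)=[CH:7]C(F)(F)F.O=[C:6]=[O:1]` are C3-C6 and C7-O1. As drawn, from left to right, this step is a loss of carbon dioxide from a beta-lactone ([2+2] cycloreversion to an alkene).

What is the reactant? It is a single molecule built on a ring of four atoms: C3, C6, O1 and C7 in that order, with C7 closing back onto C3. Three of the ring atoms are carbon and one is oxygen. C6 is a carbonyl carbon, double-bonded to an oxygen outside the ring and single-bonded to the ring oxygen O1, so the ester group lies inside the ring.

What sits on the other ring carbons? C3 carries two methyl groups and no hydrogen, which leaves it bonded to four carbons. C7 carries one hydrogen and the trifluoromethyl group, and it is the one stereocentre drawn.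

Where in the ring do the two breaking bonds lie? C3-C6 joins the dimethyl carbon to the carbonyl carbon, and C7-O1 joins the carbon with the trifluoromethyl group to the ring oxygen. They are opposite edges of the ring. The other two edges, C3-C7 and O1-C6, stay in place.

What comes out? Two molecules do. C3-C7 rises to a double bond, in an alkene with the two methyl groups on its C3 end and the hydrogen and the trifluoromethyl group on its C7 end. O1-C6 rises to a double bond, and C6 now bears two double bonds to oxygen, as carbon dioxide. The stereocentre at C7 is gone.

Geometries from B3LYP-D3(BJ)/def2-SVP; on them electronic energies in the gas phase, barriers from the reactant at its lowest located minimum. This step's barrier is 44.7 kcal/mol at B3LYP/def2-SVP and 44.1 kcal/mol at B3LYP-D3(BJ)/def2-SVP: it moves by -0.6 kcal/mol. The 167 steps of its class computed alike show -0.8 kcal/mol in the median for that change, eight of ten between -1.3 kcal/mol and -0.5 kcal/mol: this step lies inside that span. Add the class's median to a barrier at B3LYP/def2-SVP: in eight of ten or more of these steps the sum lay within 0.5 kcal/mol of the barrier at B3LYP-D3(BJ)/def2-SVP; on a next step of the class allow for as much. This step's own sum, 43.9 kcal/mol, misses its barrier at B3LYP-D3(BJ)/def2-SVP by 0.2 kcal/mol: within the allowance; taken as it is, the barrier at B3LYP/def2-SVP misses that at B3LYP-D3(BJ)/def2-SVP by 0.6 kcal/mol; this step is itself among the 167 steps counted.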